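What can be read off the drawings before any number is asked for? One partner is `C=C=NC(=C)O`, with labels `C=[C:9]=[N:3][C:6](O)=[CH2:7]`. In it C9 is the middle carbon of a cumulated chain, with a terminal methylene group on one side and N3 on the other. N3 is bonded to C6. C6 bears a hydroxyl group and the methylene end C7. The other partner is methane, `[CH4:4]`, whose carbon C4 carries H4 and nothing but hydrogen besides. The product is `C=C(C)/N=C(\C)O`.

Which bonds have to change? C4-H4 breaks. C7-H4 forms, and C4-C9 forms. Along the chain between the two new bonds, C9-N3 drops to a single bond, C6-N3 rises to a double bond, and C7-C6 drops to a single bond. The reacting atoms C4, H4, C7, C6, N3 and C9 form a ring of six atoms at the transition state.

What would one expect from this alone? The forecaster reasoned that C9 should welcome the incoming carbon and that C7 should accept the hydrogen. It reasoned that the methane bond to hydrogen is strong and unactivated, and that no group on the methyl side would help. The forecaster therefore expected a very high barrier. The forecaster pictured the new carbon-carbon bond growing while the hydrogen would still sit mostly on C4. It expected C4-H4 to be stretched ahead of C7-H4 at the saddle point, and that this would make the transition state late. The forecaster concluded that the path would cross one saddle but would unfold in two phases, with carbon-carbon bonding opening and hydrogen migration finishing.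

Before any energy can be weighed, its convention has to be known: barriers are counted from the complex of the two partners; unless something else is named they are given in electronic energy, in the gas phase, at B3LYP-D3(BJ)/def2-SVP. The same goes for the measure of bonding: bond orders are Wiberg bond orders in the IAO basis.

Where do the three bonds of the methane transfer stand at the top of the path? The computed path says that at 47% of the stretch of the path in which the bonds change the electronic energy at B3LYP-D3(BJ)/def2-SVP in the gas phase is 44.8 kcal/mol above the complex of the two partners, with C7-H4 at 1.48 Å (bond order 0.38), C4-C9 at 2.15 Å (0.39), C4-H4 at 1.34 Å (0.51). The climb comes out as a barrier in electronic energy above the complex of the two partners at B3LYP-D3(BJ)/def2-SVP in the gas phase that comes to 44.8 kcal/mol. A single-point check on the same geometry yields a barrier in electronic energy above the complex of the two partners at ωB97M-V/def2-TZVP//B3LYP-D3(BJ)/def2-SVP in the gas phase that comes to 49.1 kcal/mol. On the height, the blind forecast of 52.0 kcal/mol for the barrier in electronic energy above the complex of the two partners at B3LYP-D3(BJ)/def2-SVP in the gas phase lies 7.2 kcal/mol over the calculated value.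

How is the saddle point to be placed between the two ends? The blind forecast that the transition state would be late does not hold: judged by how far the bond changes have come, the transition state is central.

Does the calculation separate the breaking of the methane bond from the making of the new bond to hydrogen? As for the sequence, the forecast that C4-H4 would change before C7-H4 along the path has the numbers leaning for it: the bond orders at the saddle point put the breaking of C4-H4 ahead of the making of C7-H4, though the lead is not large enough on every measure for a firm call.

And what of the number of phases? Regarding the shape of the path, the forecast that the path would run in two stages does not hold: the path has a single stage.

What remains to look at is the product end: where is H4, and where is the methyl carbon? There the calculation finds that at 98% of the stretch of the path in which the bonds change the electronic energy at B3LYP-D3(BJ)/def2-SVP in the gas phase is 6.1 kcal/mol below the complex of the two partners, with C7-H4 at 1.08 Å (bond order 0.91), C4-C9 at 1.82 Å (0.92), C4-H4 at 1.97 Å (0.02).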